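`CCOC(=O)C[CH2:1][C@H:2](C)[O:6][C:9](SC)=[S:5]>>CCOC(=O)C/[CH:1]=[CH:2]\C.CS[C:9](=[O:6])[SH:5]`

`CS[C:9](=[S:5])[O:6][C@@H:2](C)[CH2:1]CCOC(C)=O>>CS[C:9]([SH:5])=[O:6].CC(=O)OCC/[CH:1]=[CH:2]\C`

Taken from left to right as drawn, each of the two reactions is a Chugaev elimination.

The single change between the two structures is one group: the ethoxycarbonyl member carries an ethoxycarbonyl group where the acetoxymethyl member carries an acetoxymethyl group. On the left-hand side of each reaction stands one molecule, a xanthate: C2 bears a methyl group and O6, O6 is bonded to C9, and C9 carries a methylthio group and a double bond to S5. C1, a methylene carbon bonded to C2, holds H1. On the right-hand side stand two molecules. One is an alkene with a double bond between C1 and C2; the other is a small molecule in which C9 bears O6 as a carbonyl oxygen and S5 as a sulfur with the former H1 on it. In both reactions the H1-S5 bond forms, while the H1-C1 and C2-O6 bonds break. C1-C2 rises to a double bond, O6-C9 rises to a double bond, and C9-S5 drops to a single bond. The changed group sits on neither C1 nor C2: on both sides of each reaction it is attached to a methylene carbon bonded to C1, so one carbon stands between the group and the atoms whose bonds change.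

Right-hand side less left-hand side, taken between the separate, relaxed molecules of the two sides: that is either member's reaction energy; neither the kind of energy nor the level changes: each number is an electronic reaction energy at B3LYP-D3(BJ)/def2-SVP; the structures of reactants and products were optimised once, in the gas phase, and both media use them; reaction energies are ranked with their signs, the more negative being the lower, and not ranked at 1.0 kcal/mol or less apart.

The reaction energies in the gas phase are 20.8 kcal/mol (the ethoxycarbonyl member) and 18.3 kcal/mol (the acetoxymethyl member); the acetoxymethyl member's reaction energy is the lower of the two, by 2.5 kcal/mol.

The ethoxycarbonyl member has a reaction energy of 19.6 kcal/mol in a conductor-like polarizable continuum model of acetonitrile, the acetoxymethyl member one of 15.8 kcal/mol; the difference comes to 3.8 kcal/mol, and the lower value belongs to the acetoxymethyl member.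

The difference, the acetoxymethyl member's reaction energy less the ethoxycarbonyl member's, is what a formal exchange would cost or give: the acetoxymethyl member's reaction forwards together with the ethoxycarbonyl member's backwards.

On going from the gas phase to the conductor-like model of acetonitrile the reaction energy of the ethoxycarbonyl member shifts by -1.2 kcal/mol, the one of the acetoxymethyl member by -2.5 kcal/mol; the difference between the two changes by 1.3 kcal/mol, from -2.5 kcal/mol to -3.8 kcal/mol.

Within the class (124 counted pairs from 141 reactions), one reaction energy shifts by 1.2 kcal/mol and a pair's difference by 0.6 kcal/mol (median sizes); in eight pairs out of ten the difference changes by 1.2 kcal/mol at most; a lower member is named in the gas phase in 96 pairs; in the conductor-like model of acetonitrile that member stays lower in 84, gives way in none, and the call is too close in 12; this pair was itself counted for the class.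

If a pair is a new one of this class, no correction is applied: the difference in the gas phase is taken over in the conductor-like model of acetonitrile, and eight times out of ten that misses by 1.2 kcal/mol or less; the ranking is kept in 84 of 96 ranked pairs; one reaction energy alone shifts by 1.2 kcal/mol in the median, at least double the 0.6 kcal/mol of a difference; the accuracy of the continuum model is not what these counts test.

Held against that rule, this pair's difference changes by 1.3 kcal/mol, outside the rule's 1.2 kcal/mol; and the acetoxymethyl member keeps the lower reaction energy from the gas phase to the conductor-like model of acetonitrile.

How often such an estimate holds was counted on some computed cases of the class; for further cases it may hold less often.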